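Which bonds have to be made and broken can be read from the drawn reaction, `Clc1ccccc1-[c:11]1[n:1][n:3][cH:10][n:8][n:9]1.CO[C:5]#[CH:7]>>CO[C:5]1=[CH:7][C@:11]2(c3ccccc3Cl)[N:1]=[N:3][C@H:10]1[N:8]=[N:9]2`. As drawn, from left to right, this step is a Diels-Alder reaction of an azine with an alkyne. The azine on the left is a tetrazine. Its six-membered ring holds four nitrogens and two carbons, in the sequence C11, N1, N3, C10, N8, N9. C11 carries a chlorophenyl group, with the chlorine on the aryl carbon next to the point of attachment, and C10 carries a hydrogen. The alkyne is methoxyacetylene: C5 and C7 share a triple bond, C5 carries the methoxy group through its oxygen, and C7 carries a hydrogen. The product is one bicyclic molecule that holds every atom of both reactants. C11-C7 is a new bond, joining the hydrogen-bearing alkyne carbon to the aryl-bearing ring carbon. C10-C5 is a new bond, joining the methoxy-bearing alkyne carbon to the hydrogen-bearing ring carbon. No connection between two atoms is gone. C11-N1, C11-N9, N3-C10 and N8-C10 each drop to a single bond. N1-N3 and N9-N8 each rise to a double bond. C7-C5, triple in the alkyne, is a double bond in the product. C11 and C10 are the bridgeheads of the product, linked by three bridges of two atoms each: C7 and C5, N1 and N3, N9 and N8. The comparison is of electronic energies in the gas phase; reaction energies are differences between the separate, relaxed molecules of the two sides; both levels are run on one set of geometries, from B3LYP-D3(BJ)/def2-SVP. This step's reaction energy is -48.8 kcal/mol at B3LYP-D3(BJ)/def2-SVP and -43.7 kcal/mol at B3LYP-D3(BJ)/def2-TZVP: a shift of +5.1 kcal/mol. Over 182 counted steps of this class, shifts run from +4.1 kcal/mol to +6.1 kcal/mol in eight cases of ten, with a median of +5.2 kcal/mol; this step is among those counted and lies inside that span. As to a further step of the class, the class's rule gives that step's reaction energy at B3LYP-D3(BJ)/def2-TZVP as the one at B3LYP-D3(BJ)/def2-SVP plus 5.2 kcal/mol, give or take 1.1 kcal/mol (how far that span reaches from its median); what the margin covers is the shift's spread among the counted steps, not the error of either level. For this step the rule yields -48.8 kcal/mol plus 5.2 kcal/mol, that is -43.6 kcal/mol, where B3LYP-D3(BJ)/def2-TZVP gives -43.7 kcal/mol; the difference, 0.1 kcal/mol, is inside the margin; taken over unchanged, the value at B3LYP-D3(BJ)/def2-SVP would lie 5.1 kcal/mol from the one at B3LYP-D3(BJ)/def2-TZVP.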